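Notes to self on this step, so I can rerun the reasoning later. The forecaster could see the structures, the bonds that change, the level, the medium and what was asked. It could see no number from the calculation, so it had no energy, no length and no bond order to lean on. The reaction as drawn: `CCc1cccc([C:9]#[N+:5][S-:4])c1.CO[CH:1]=[CH2:8]>>CCc1cccc([C:9]2=[N:5][S:4][C@@H:1](OC)[CH2:8]2)c1`. The step drawn here, read from left to right, is a 1,3-dipolar cycloaddition of a nitrile sulfide to an alkene. Partner A is `CCc1cccc([C:9]#[N+:5][S-:4])c1`, which bears S4, N5 and C9, and partner B is `[CH2:8]=[CH:1]OC`, which bears C1 and C8.

Reading the drawing first: C9 carries the ring with the ethyl group, N5 carries a formal positive charge and S4 a formal negative one. C1 carries the methoxy group, and C8 is the methylene end of the double bond. The product carries a five-membered ring. Two bonds form, C9-C8 and S4-C1.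

The forecaster reasoned that the methoxy group would make C8 the nucleophilic end of the double bond. It reasoned that C8 would seek the electrophilic carbon C9. The forecaster expected S4 to pair with C1. The forecaster expected the carbon-carbon contact to be well advanced at the saddle point, while it pictured the sulfur-carbon contact as lagging. The forecaster reasoned that sulfur would make a long bond to carbon on account of its size. It reasoned that the methoxy group would tolerate a cationic build-up at C1. The forecaster guessed a length for each forming bond on these lines. It judged that the saddle point would lie early, closer to the separated reactants than to the ring. The forecaster reasoned that a nitrile sulfide would be a highly reactive dipole. The forecaster inferred its barrier from that reactivity.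

Now the calculation, starting with the conventions for energies. Barriers are counted from the separated molecules; unless something else is named they are given in electronic energy, in the gas phase, at ωB97M-V/def2-TZVP//B3LYP-D3(BJ)/def2-SVP. The path has a single stage, and its saddle point has a single imaginary frequency of 301i cm-1. Across the whole step, the calculation gives a -50.0 kcal/mol reaction energy in electronic energy between the separate, relaxed molecules of the two sides at ωB97M-V/def2-TZVP//B3LYP-D3(BJ)/def2-SVP in the gas phase.

Next, the frontier orbitals of the separate partners. Partner A has the HOMO of partner A at -5.6 eV at B3LYP-D3(BJ)/def2-SVP and the LUMO of partner A at -1.9 eV at B3LYP-D3(BJ)/def2-SVP. Partner B has the HOMO of partner B at -6.1 eV at B3LYP-D3(BJ)/def2-SVP and the LUMO of partner B at 0.7 eV at B3LYP-D3(BJ)/def2-SVP. Pairing them across the two molecules, the gap from the HOMO of partner B to the LUMO of partner A at B3LYP-D3(BJ)/def2-SVP, 4.3 eV, is smaller than the gap from the HOMO of partner A to the LUMO of partner B at B3LYP-D3(BJ)/def2-SVP, 6.3 eV.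

What does it cost to bring the two partners into shape, and what comes back from their contact? The 13.4 kcal/mol of electronic energy to distort partner A, the 6.1 kcal/mol of electronic energy to distort partner B and the electronic interaction energy of -15.4 kcal/mol between them add up to the barrier of 4.1 kcal/mol in electronic energy above the separated molecules at B3LYP-D3(BJ)/def2-SVP in the gas phase. Now the height of the climb with the energies used for the main figure: the computed value is a 9.5 kcal/mol barrier in electronic energy above the separated molecules at ωB97M-V/def2-TZVP//B3LYP-D3(BJ)/def2-SVP in the gas phase. The blind forecast of 10.5 kcal/mol for the barrier in electronic energy above the separated molecules at ωB97M-V/def2-TZVP//B3LYP-D3(BJ)/def2-SVP in the gas phase was 1.0 kcal/mol too high, which counts as a hit.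

On to the geometry of the saddle point. The carbon-carbon contact comes out as C9-C8 measuring 2.23 Å at the transition state; the forecast of 2.15 Å for C9-C8 was 0.08 Å too short, which counts as a hit. The optimised structure has S4-C1 measuring 3.00 Å; the forecast of 2.55 Å for S4-C1 was 0.45 Å too short. For scale, the ring has C9-C8 measuring 1.52 Å at the product end of the path and S4-C1 measuring 1.88 Å.

Now the bonding at the saddle point. Bond orders are Wiberg bond orders in the IAO basis and charges are IAO charges, at B3LYP-D3(BJ)/def2-SVP. The two new bonds show C9-C8 with a bond order of 0.29 at the transition state and S4-C1 with a bond order of 0.17. Two bonds already there show C9-N5 with a bond order of 2.13 and C8-C1 with a bond order of 1.59. Then the motion across the saddle point: C9-C8 makes up 83% of the stretching of the two forming bonds in the imaginary mode, and S4-C1 makes up 17% of the stretching of the two forming bonds in the imaginary mode. Measured against the product, C9-C8 has covered 30% of the way to its product bond order at the transition state, and S4-C1 has covered 18% of the way to its product bond order. The two forming bonds have made 24% of their change in bond order on average. The blind forecast that the transition state would be early holds: the saddle point is early.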